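A: Bonds to break in `C[C:6]1=[C:7](c2ncco2)[C:3](=[O:8])[C:10](=[O:1])[O:2]1>>C[C:6]([C:7](c1ncco1)=[C:3]=[O:8])=[O:2].[C-:10]#[O+:1]`: O2-C10 and C10-C3. The drawing shows a new bond between no two separate atoms; C10 leaves with O1 as carbon monoxide.

B: What does the starting molecule look like?

A: The reactant `C[C:6]1=[C:7](c2ncco2)[C:3](=[O:8])[C:10](=[O:1])[O:2]1` is a five-membered ring. Its ring atoms are O2, C10, C3, C7 and C6, with a methyl group on C6 and an oxazol-2-yl group on C7.

B: And the second reaction?

A: It starts from `CCO[C:7]1=[C:6](C)[O:2][C:10](=[O:1])[C:3]1=[O:8]`: the same ring, the same methyl group on C6, and an ethoxy group on C7. That group is the one change.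

B: Where does it sit relative to the reacting atoms?

A: C7 is bonded to C3, and C3 is an atom that loses a bond, C10-C3. The varied group therefore stands next to a reacting atom, and C7 has no direct bond to C10 or O2.

B: Two open questions, then. How high is the barrier in each member, and how far has each breaking bond come at the transition state?

A: Take the energies in this convention: barriers are counted from the minimum at the reactant end of the path; unless something else is named they are given in electronic energy, in the gas phase, at ωB97M-V/def2-TZVP//B3LYP-D3(BJ)/def2-SVP. For this pair, from the oxazol-2-yl member to the ethoxy member the barrier in electronic energy above the minimum at the reactant end of the path at ωB97M-V/def2-TZVP//B3LYP-D3(BJ)/def2-SVP in the gas phase goes up by 2.7 kcal/mol, from 29.8 kcal/mol to 32.5 kcal/mol.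

B: Now the transition states. Start with C10-C3, the bond beside the varied group, then take O2-C10. How far has each one come?

A: A word on the measure: bond orders are Wiberg bond orders in the IAO basis, at B3LYP-D3(BJ)/def2-SVP. For the place on the path, the transition state is late in both members. For the two bonds in turn, the two members are about the same in the mean share of their change in bond order that the two breaking bonds have made, the share of its change in bond order that O2-C10 has made, the share of its change in bond order that C10-C3 has made and the synchronicity, all at the transition state.

B: Where does the step end?

A: The ring has opened to `CC(=O)C(=C=O)c1ncco1` in one case and `CCOC(=C=O)C(C)=O` in the other, each beside carbon monoxide. For these end points, the reaction energy in electronic energy between the minima at the two ends of the path at ωB97M-V/def2-TZVP//B3LYP-D3(BJ)/def2-SVP in the gas phase for the oxazol-2-yl member, 14.1 kcal/mol, is lower than that for the ethoxy member, 19.6 kcal/mol.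

B: And the barriers with the energies taken from the method that produced the geometries?

A: The calculation shows a barrier of 31.9 kcal/mol in electronic energy above the minimum at the reactant end of the path at B3LYP-D3(BJ)/def2-SVP in the gas phase for the oxazol-2-yl member. Beside it stands a barrier of 33.8 kcal/mol in electronic energy above the minimum at the reactant end of the path at B3LYP-D3(BJ)/def2-SVP in the gas phase for the ethoxy member.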